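Look first at what sits around the two reacting carbons in `n1(Cc2ccccc2)nc(c2ccccc12)-c1oc([CH:9]=[O:7])cc1.[C:4]1N2C(=NN1c1ccccc1)CCC2.CO>>c12CCCn1[c:4]([n+](n2)-c1ccccc1)[C@@H:9](c1oc(cc1)-c1c2c(n(n1)Cc1ccccc1)cccc2)[O-:7].CO`. C9 is the aldehyde carbon of the substrate. It carries O7 and one hydrogen, and it is bonded to a furan ring whose other side bears a benzyl-substituted indazole. C4 is the carbene carbon of the phenyltriazolylidene. It sits in a five-membered ring between two nitrogens: one bears the phenyl group, and the other belongs to a second five-membered ring fused on. The methanol appears unchanged on both sides.

The drawing shows an addition of an N-heterocyclic carbene to an aldehyde, with methanol beside the oxygen.

One bond forms, C9-C4, and O7-C9 turns into a single bond. C9 keeps its hydrogen. In the product, O7 carries a formal negative charge and the phenyl-bearing nitrogen a formal positive one.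

From the structures, the carbene should be a strong nucleophile. The forecaster reasoned that donation from the furan ring would make C9 a weaker target. It argued that separating the charges in the gas phase would be the main cost. It thought that the methanol would help at O7 and would lower the barrier. The forecaster expected a transition state somewhat later than so reactive a carbene would suggest. The forecaster pictured the forming bond at the transition state as long but within bonding range.

Now the saddle point itself. GFN2-xTB yielded the Wiberg bond orders. The optimised structure shows C9-C4 at 2.05 Å in the transition state and a C9-C4 bond order of 0.38. Its carbon-oxygen bond shows an O7-C9 bond order of 1.56. Beside these stands C9-C4 at 1.53 Å at the product end of the path. On the forming bond, the blind guess of 2.00 Å for C9-C4 at the saddle is 0.05 Å shorter than the calculated value.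

Next comes the height of the step: the scale is gas-phase electronic energy, from the starting minimum; at the start of the path the molecules lie together as one complex. OrbMol v2 (a neural network potential) provided both energies and geometries. The potential mimics ωB97M-V with def2-TZVPD. A small network trained on related steps at the potential's target DFT level corrected each electronic energy. The calculation yields a barrier that comes to 12.4 kcal/mol. The blind guess of 10.0 kcal/mol for the barrier lies 2.4 kcal/mol under the calculated value. For the step as a whole, the numbers show a reaction energy of 2.7 kcal/mol between the two end minima, where the products lie together as one complex. The barrier starts from a single conformer and arrangement of the partners, and a lower one may exist. The drawing leaves out a hydrogen bond from a hydroxyl hydrogen of the methanol to O7, present at all three points.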